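`COC(=O)Oc1ccc(-[c:6]2[n:7][s:1][c:4](=O)[o:2]2)s1`

Study notes on one step. C6 carries a thiophene ring directly, the other carbon next to the thiophene sulfur bears a methyl carbonate group through oxygen, and C4 carries a carbonyl oxygen with no label, as drawn in `COC(=O)Oc1ccc(-[c:6]2[n:7][s:1][c:4](=O)[o:2]2)s1>>COC(=O)Oc1ccc([C:6]#[N+:7][S-:1])s1.O=[C:4]=[O:2]`.

As drawn, from left to right, this step is a loss of carbon dioxide from a 1,3,4-oxathiazol-2-one to a nitrile sulfide.

The reactant, `COC(=O)Oc1ccc(-[c:6]2[n:7][s:1][c:4](=O)[o:2]2)s1`, holds two rings joined by one single bond: the thiophene and a five-membered heterocycle. In the heterocycle, C6 stands between N7 and O2, and C4 stands between S1 and O2, with N7 bonded to S1. None of C6, N7, S1, C4 or O2 carries a hydrogen.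

The product side is two separate molecules. One is `COC(=O)Oc1ccc([C:6]#[N+:7][S-:1])s1`, where the thiophene with its carbonate ends in an open chain of C6, N7 and S1. N7 carries a formal plus charge and S1 a formal minus charge. The other is `O=[C:4]=[O:2]`, made of C4, O2 and the carbonyl oxygen of the ring.

Two bonds break: C6-O2 and S1-C4. No pair of atoms that is unbonded in the reactant is bonded on the product side. C6-N7 is drawn as a triple bond in the nitrile sulfide, and C6 has N7 and a thiophene carbon as its two neighbours. C4-O2 rises to a double bond, and C4 has a double bond to each of its two oxygens. S1 has N7 as its one bonded partner.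

The energies are electronic, in the gas phase; the geometries come from B3LYP-D3(BJ)/def2-SVP and stay the same at both levels; each reaction energy is taken between the separate, relaxed molecules of the two sides.

The reaction energy of this step is 17.1 kcal/mol at M06-2X/def2-TZVP, 22.0 kcal/mol at ωB97M-V/def2-TZVP; that is a shift of +4.9 kcal/mol.

Over 261 counted steps of this class, the median shift is +4.7 kcal/mol, with eight of ten between +4.4 kcal/mol and +5.0 kcal/mol; this step, one of those counted, lies inside that span.

With a further step of this class in hand, the reaction energy at ωB97M-V/def2-TZVP is estimated as the one at M06-2X/def2-TZVP plus 4.7 kcal/mol, with a margin of 0.3 kcal/mol (how far the span above reaches from its median); the margin is on the shift between the two levels alone, not on how accurate either level is.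

On this step: 17.1 kcal/mol plus 4.7 kcal/mol gives 21.8 kcal/mol; the calculation at ωB97M-V/def2-TZVP has 22.0 kcal/mol, a gap of 0.2 kcal/mol, inside the margin.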